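What has to happen to the ring in `C[Si](C)(C)[C@@H:6]1[C:1](=O)[CH:5]=[C:8]1C(F)F>>C[Si](C)(C)/[CH:6]=[C:8](\C(F)F)[CH:5]=[C:1]=O`, and how high is the barrier?

Start with the bonds. C1-C6 breaks, and no other bond in the drawing is lost outright. C1-C5 rises to a double bond. C8-C6 rises to a double bond. C5-C8 drops to a single bond. Notice what is missing from that list: no two atoms that were apart in the reactant become bonded in the product, so the whole change is one cut and a reshuffling of bond orders among the same four carbons.

Now look at where those four carbons stand. In `C[Si](C)(C)[C@@H:6]1[C:1](=O)[CH:5]=[C:8]1C(F)F` they make up a four-membered ring: C1 is the carbonyl carbon, C5 is its neighbour with one hydrogen, C8 is joined to C5 by the ring double bond and bears the difluoromethyl group, and C6 sits between C8 and C1 and bears the trimethylsilyl group and one hydrogen.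

Follow the electrons with a pencil. The pair in C1-C6 moves over to C6 and C8, where it makes the extra bond of C8-C6, and the extra pair of C5-C8 moves over to C5 and C1, where it makes the extra bond of C1-C5. The oxygen stays on C1 throughout, and C1 ends up with double bonds to both C5 and oxygen, which is the ketene end of `C[Si](C)(C)/[CH:6]=[C:8](/[CH:5]=[C:1]=O)C(F)F`. The chain that results runs from C6 through C8 and C5 to C1, and the ring is gone. C6, a stereocentre in the ring, becomes a carbon with one double bond, and the product is drawn with the silyl group on the same side of C8-C6 as the difluoromethyl group. Neither substituent loses a bond: the silicon stays on C6, and the two fluorines stay on their carbon, which stays on C8.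

What does that cut cost?

No structure was relaxed in a solvent: each number there rests on single points at the gas-phase geometries and is set against the gas phase; energies are electronic, at B3LYP-D3(BJ)/def2-SVP, the barrier counted from the minimum at the reactant end of the path; 0.5 kcal/mol or less counts as about the same.

For the opening of the ring at C1-C6, the calculation gives a barrier of 26.1 kcal/mol in the gas phase.

In the conductor-like model acetonitrile raises the barrier by 0.9 kcal/mol and toluene raises it by 0.5 kcal/mol: the second counts as about the same as in the gas phase.

In SMD acetonitrile raises the barrier by 0.9 kcal/mol and toluene raises it by 0.7 kcal/mol.

For each solvent the two continuum models, the conductor-like one and SMD, give barriers within 0.5 kcal/mol of each other.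

The charges are IAO charges.

The labelled atoms are C1, the carbonyl carbon, C5, its neighbour with one hydrogen, C8, which bears the difluoromethyl group, and C6, which bears the silyl group; at them C1-C6 breaks, C1-C5 rises to a double bond, C8-C6 rises to a double bond, and C5-C8 drops to a single bond.

Signs aside, the labelled atoms bear 0.18 e more charge at the transition state than at the reactant end of the path.

In every 100 steps computed alike whose labelled atoms bear over 0.10 e more charge, signs aside, at the transition state, acetonitrile in the conductor-like model lowers the barrier in 64, raises it in 16 and leaves it about the same in 20: this step belongs to the 16 with the higher barrier; in SMD acetonitrile raises this step's barrier.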